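The starting material `CC(=O)/[CH:2]=[CH:7]/COC/[CH:4]=[CH:1]/[CH:5]=[CH2:6]` carries both reacting units in one chain. C6, C5, C1 and C4 make up a butadiene unit: C6 is a terminal methylene end and C4 bears a methylene group of the tether. C7 and C2 make up the double bond of an enone: C2 bears the acetyl group and C7 bears the other methylene group of the tether. An ether oxygen sits between the two methylene groups, so C4 and C7 are linked through three atoms. In the product `CC(=O)[C@@H:2]1[CH2:6][CH:5]=[CH:1][C@H:4]2COC[C@H:7]21` two new bonds are drawn. C6-C2 forms and joins the methylene end to the carbon that bears the acetyl group. C4-C7 forms and joins the two carbons that carry the tether. The product is bicyclic, with a six-membered carbocycle fused to a five-membered ring that contains the oxygen. Of the three double bonds in the chain, C6-C5 drops to a single bond, C1-C4 drops to a single bond and C2-C7 drops to a single bond, while C5-C1 rises to a double bond. The transition state considered has the cis shape, with the butadiene unit s-cis.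

What would one expect from these structures alone? The forecaster reasoned that the acetyl group draws electron density and makes C7 the electrophilic end of the enone. It reasoned further that the tether keeps C4 and C7 near each other, so C4-C7 should change before C6-C2. The forecaster judged this lead too small to split the path, so the bonds were expected to change in one stage through one transition state. The forecaster thought that heat is released in such a ring closure, so the transition state should be early. The forecaster assumed that closing the fused rings adds some cost, so the barrier was expected to lie somewhat above that of an untethered reaction of the same kind.

Two conventions are needed to follow the path: energies are given in electronic energy at B3LYP-D3(BJ)/def2-SVP in the gas phase, unless something else is named, and a barrier is counted from the minimum at the reactant end of the path, and by bond order is meant the Wiberg bond order in the IAO basis. On the climb the quantities to look at are the two carbon-carbon distances that must close: at 25% of the stretch of the path in which the bonds change the electronic energy at B3LYP-D3(BJ)/def2-SVP in the gas phase is 12.8 kcal/mol above the minimum at the reactant end of the path, with C6-C2 at 2.54 Å (bond order 0.14), C4-C7 at 2.36 Å (0.17). The next question is where the top lies, and the transition state comes at 44% of the stretch of the path in which the bonds change. The climb itself comes out as a barrier in electronic energy above the minimum at the reactant end of the path at B3LYP-D3(BJ)/def2-SVP in the gas phase that comes to 16.0 kcal/mol. A single-point energy on the same geometries yields a barrier in electronic energy above the minimum at the reactant end of the path at ωB97M-V/def2-TZVP//B3LYP-D3(BJ)/def2-SVP in the gas phase that comes to 19.8 kcal/mol. On the height of the climb, the blind forecast of 23.0 kcal/mol for the barrier in electronic energy above the minimum at the reactant end of the path at B3LYP-D3(BJ)/def2-SVP in the gas phase was 7.0 kcal/mol too high. The blind forecast that the transition state would be early holds: judged by how far the bond changes have come, the transition state is early. Beyond the top, the same two distances are followed to the product end, where at 99% of the stretch of the path in which the bonds change the electronic energy at B3LYP-D3(BJ)/def2-SVP in the gas phase is 22.9 kcal/mol below the minimum at the reactant end of the path, with C6-C2 at 1.67 Å (bond order 0.91), C4-C7 at 1.60 Å (0.94). As to the number of stages, the blind forecast that the path would run in one stage holds: along the path the bonds change in one stage. What remains is the sequence of the two new bonds: C4-C7 reaches half of its change at 51% of the stretch of the path in which the bonds change, and C6-C2 reaches half of its change at 56% of that stretch. Concerning that sequence, the blind forecast that C4-C7 would change before C6-C2 along the path stays open: the calculation does not settle it.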